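What has to be known about `Clc1ccccc1-[c:9]1[n:3][n:8][cH:6][n:7][n:11]1.C[C:2]#[CH:1]>>C[C:2]1=[CH:1][C@@H:6]2[N:8]=[N:3][C@@:9]1(c1ccccc1Cl)[N:11]=[N:7]2`? The forecaster reasoned that two things should settle it: how unevenly the two new bonds form and how high the barrier lies. As drawn, from left to right, this step is a Diels-Alder reaction of an azine with an alkyne. Partner A is `Clc1ccccc1-[c:9]1[n:3][n:8][cH:6][n:7][n:11]1`, which bears N3, C6, N7, N8, C9 and N11, and partner B is `[CH:1]#[C:2]C`, which bears C1 and C2.

The drawing comes next. C9 carries the chlorophenyl group and C6 a hydrogen. C2 carries the methyl group and C1 a hydrogen. Two bonds form, C9-C2 and C6-C1, and each joins a carbon of partner A to a carbon of partner B.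

What might that pairing do to the two bonds? The forecaster assumed that the chlorine beside the point of attachment would twist the aryl ring. It reasoned that this group would stand in the way at C9 and that the methyl group would meet it at the same forming bond. It expected C9-C2 to lag and to stand markedly longer at the transition state than C6-C1. It reasoned that a hydrogen-bearing ring carbon and an unsubstituted alkyne carbon would come together more easily at C6-C1. It thought that C1 should carry the larger occupied-orbital coefficient and bond more readily. It guessed one length for each bond, with C9-C2 the longer of the two.

How high should the barrier be? The forecaster reasoned that partner A should resist with its aromatic ring. It reasoned that partner B should offer little help as a simple alkyne with only a weakly donating methyl group. It guessed a single figure for the barrier above the prereaction complex. And how should the transition state look? The forecaster pictured both forming bonds as still long and the ring of partner A as only slightly puckered. It concluded that the transition state would be early.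

Now the calculation, and the geometry before anything else. What does the saddle point look like? The optimised structure has C9-C2 at 2.44 Å at the transition state. The forecast of 2.40 Å for C9-C2 is 0.04 Å shorter than the calculated value and counts as a hit. The second new bond comes out as C6-C1 at 2.01 Å. The forecast of 2.15 Å for C6-C1 is 0.14 Å longer than the calculated value and counts as a hit. Where does the path end? The product carries C9-C2 at 1.51 Å at the product end of the path and C6-C1 at 1.48 Å.

Distances are one yardstick, and a second one is needed. For that second yardstick, by bond order is meant the Wiberg bond order in the IAO basis, by charge the IAO charge, at B3LYP-D3(BJ)/def2-SVP. The forming bonds show a bond order of 0.22 for C9-C2 at the transition state and a bond order of 0.41 for C6-C1. What of the bonds already there? Partner B carries a bond order of 2.45 for C2-C1. Inside partner A stand a bond order of 1.59 for N11-N7 and a bond order of 1.60 for N3-N8. The ring bonds at C9 show a bond order of 1.25 for C9-N11 and a bond order of 1.25 for C9-N3. Those at C6 show a bond order of 1.22 for N7-C6 and a bond order of 1.21 for N8-C6.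

How much of the change is done at this point? C9-C2 has covered 22% of the way to its product bond order, and C6-C1 has covered 39% of the way to its product bond order. Along the path C9-C2 lags behind C6-C1. On average the two forming bonds stand at 30% of their change in bond order at the transition state. The blind forecast that the transition state would be early holds: the transition state is early. What kind of path is it? The path runs in one stage.

That leaves the energy, and a convention has to come before any figure. Energies are given in electronic energy with zero-point energy at ωB97M-V/def2-TZVP//B3LYP-D3(BJ)/def2-SVP in the gas phase and a barrier is counted from the complex of the two partners, unless something else is named. What separates the two ends of the path? The calculation gives a -31.8 kcal/mol reaction energy at ωB97M-V/def2-TZVP//B3LYP-D3(BJ)/def2-SVP in the gas phase, in electronic energy with zero-point energy, between the minima at the two ends of the path. What does it cost to reach the saddle point, and which partner pays? Split into the partners' distortion and their interaction, the 17.3 kcal/mol of electronic energy to distort partner A, the 11.8 kcal/mol of electronic energy to distort partner B and the electronic interaction energy of -18.5 kcal/mol between them add up to the barrier of 10.6 kcal/mol in electronic energy above the separated molecules at B3LYP-D3(BJ)/def2-SVP in the gas phase. The electronic distortion energy of partner B at B3LYP-D3(BJ)/def2-SVP in the gas phase, 11.8 kcal/mol, is smaller than that of partner A, 17.3 kcal/mol. And the height itself? The step needs a 22.5 kcal/mol barrier at ωB97M-V/def2-TZVP//B3LYP-D3(BJ)/def2-SVP in the gas phase, in electronic energy with zero-point energy, above the complex of the two partners. The blind forecast of 22.0 kcal/mol for the barrier in electronic energy with zero-point energy above the complex of the two partners at ωB97M-V/def2-TZVP//B3LYP-D3(BJ)/def2-SVP in the gas phase lies 0.5 kcal/mol under the calculated value and counts as a hit.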